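Which groups sit on the reacting atoms? The step is drawn as `C=[C:3]([C:1](=O)O)[C:6](O)=[O:4]>>C=[C:3]=[C:6](O)[O:4][C:1](=O)O`. C3 carries a methylene group through a double bond and two carboxylic acid groups through single bonds. C1 and C6 are the carbons of those two acid groups, and O4 is the carbonyl oxygen on C6. By its class are meant the steps of two public data sets, computed anew, that share its pattern of bonds formed, broken and changed in order between the same elements.

What is the reactant? It is methylidenemalonic acid, a neutral molecule with two carbonyl groups, two hydroxyl groups and one carbon-carbon double bond. Its two acid groups share C3 as their common neighbour, and O4 stands two bonds away from C3.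

Which bonds change? C1-C3 breaks and C1-O4 forms, so the acid group of C1 passes from carbon to oxygen. C6-O4 drops to a single bond, and C6-C3 rises to a double bond.

What stays in place at the reacting atoms? C1 keeps its carbonyl oxygen and its hydroxyl group, C6 keeps its hydroxyl group, and the methylene group stays doubly bonded to C3. Every hydrogen stays on the atom that bore it in the reactant.

What ring do the reacting atoms make on the way? At the saddle point C1, C3, C6 and O4 form a ring of four atoms.

What is new in the product? It is an isomer of the reactant and an allene: C3 now stands between two double bonds and bears no other group, and O4 now bridges C6 and C1.

On geometries from B3LYP-D3(BJ)/def2-SVP throughout: electronic energies in the gas phase, with barriers from the minimum at the reactant end of the path.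

This step's barrier is 81.4 kcal/mol at B3LYP/def2-SVP and 82.0 kcal/mol at B3LYP-D3(BJ)/def2-SVP: it moves by +0.6 kcal/mol. Of its class 241 steps are computed alike: for them that move has a median of +0.3 kcal/mol, and eight of ten lie between -0.4 kcal/mol and +0.7 kcal/mol: this step lies inside that span. The class's median move, +0.3 kcal/mol, is small: what counts on a next step of this class computed alike is the allowance: the barrier at B3LYP/def2-SVP with the median added came within 0.7 kcal/mol of the barrier at B3LYP-D3(BJ)/def2-SVP in eight of ten or more of these steps. On this step itself 81.4 kcal/mol with the median added gives 81.7 kcal/mol, 0.3 kcal/mol from the 82.0 kcal/mol at B3LYP-D3(BJ)/def2-SVP: within that allowance; with nothing added the two barriers lie 0.6 kcal/mol apart; this step is itself among the 241 steps counted.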